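As drawn, `C[CH:3]=[N+:4]=[N-:5].CN(C)C(=O)[CH:1]=[C:7](C)C>>CN(C)C(=O)[C@H:1]1[C@@H:3](C)[N:4]=[N:5][C:7]1(C)C` places a methyl group and a hydrogen on C3, the dimethylamide group and a hydrogen on C1, and two methyl groups on C7. The step drawn here, read from left to right, is a 1,3-dipolar cycloaddition of a diazo compound to an alkene. Two bonds form, C3-C1 and N5-C7, and the product holds a ring of five atoms: C1, C3, N4, N5 and C7. C3-N4 drops to a single bond, and C1-C7 drops to a single bond.

The forecaster reasoned that the two methyl groups on C7 should push the barrier up. It reasoned that C3 adding at C1 should be an imperfect electronic match. It thought the amide group a weaker activator than an ester or a ketone. The forecaster argued that the methyl group on C3 and the reactivity of diazo compounds toward conjugated alkenes should pull the other way. The forecaster reasoned that two new sigma bonds at the cost of two pi bonds should make the step run downhill. It expected the two methyl groups on C7 and the lost conjugation of the amide with the alkene to trim that gain somewhat.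

A number needs a convention: unless something else is named, an energy here is an electronic energy at ωB97M-V/def2-TZVP on geometries from B3LYP-D3(BJ)/def2-SVP in the gas phase and a barrier is counted from the separated molecules. On that footing the calculation gives a 12.7 kcal/mol barrier at ωB97M-V/def2-TZVP//B3LYP-D3(BJ)/def2-SVP in the gas phase, in electronic energy, above the separated molecules. The blind forecast of 22.0 kcal/mol for the barrier in electronic energy above the separated molecules at ωB97M-V/def2-TZVP//B3LYP-D3(BJ)/def2-SVP in the gas phase turned out 9.3 kcal/mol too high.

The first correction is the zero-point term, which leads to a 14.5 kcal/mol barrier at ωB97M-V/def2-TZVP//B3LYP-D3(BJ)/def2-SVP in the gas phase, in electronic energy with zero-point energy, above the separated molecules. The enthalpy of activation is the heat content of the saddle point minus that of the separated molecules, with zero-point and thermal terms included. Enthalpy comes to a 13.6 kcal/mol barrier at ωB97M-V/def2-TZVP//B3LYP-D3(BJ)/def2-SVP in the gas phase, in enthalpy, above the separated molecules.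

With free energy the figure is a 28.2 kcal/mol barrier at ωB97M-V/def2-TZVP//B3LYP-D3(BJ)/def2-SVP in the gas phase, in free energy (harmonic, 1 atm), above the separated molecules. A new treatment of the low modes and a new standard state, both at once, bring a 26.6 kcal/mol barrier at ωB97M-V/def2-TZVP//B3LYP-D3(BJ)/def2-SVP in the gas phase, in free energy (low modes after Grimme, 1 M), above the separated molecules.

The structures can also be scored anew. Level after level on the same structures (the saddle point and the minima on both sides, from B3LYP-D3(BJ)/def2-SVP), the barrier in electronic energy above the separated molecules in the gas phase reads 8.8 kcal/mol at B3LYP-D3(BJ)/def2-SVP, 18.6 kcal/mol at B3LYP/6-31G(d), 8.1 kcal/mol at B3LYP-D3(BJ)/6-31G(d), 10.5 kcal/mol at M06-2X/6-31G(d) and 12.7 kcal/mol at ωB97M-V/def2-TZVP.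

The medium is the remaining variable. For one continuum treatment, going from the gas phase to a conductor-like polarizable continuum model of acetonitrile at B3LYP-D3(BJ)/def2-SVP, in electronic energy, raises the barrier, counted from the separated molecules, by 1.2 kcal/mol.

The step ends in the ring. The path has a -33.2 kcal/mol reaction energy at ωB97M-V/def2-TZVP//B3LYP-D3(BJ)/def2-SVP in the gas phase, in electronic energy, between the minima at the two ends of the path. The two sides show a -39.2 kcal/mol reaction energy at ωB97M-V/def2-TZVP//B3LYP-D3(BJ)/def2-SVP in the gas phase, in electronic energy, between the separate, relaxed molecules of the two sides. The blind forecast of -31.0 kcal/mol for the reaction energy in electronic energy between the separate, relaxed molecules of the two sides at ωB97M-V/def2-TZVP//B3LYP-D3(BJ)/def2-SVP in the gas phase turned out 8.2 kcal/mol too high.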